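Notes to self on the step `C/[N:8]=[CH:2]\[C:3](=[O:4])[NH:6]C>>C[N:8]([CH:2]=[C:3]=[O:4])[NH:6]C`. Start from the drawing of the reactant `C/[N:8]=[CH:2]\[C:3](=[O:4])[NH:6]C`. N8 is an imine nitrogen carrying a methyl group and is double-bonded to C2, which bears one hydrogen. C2 is joined to the carbonyl carbon C3, and C3 carries O4 and the amide nitrogen N6. N6 has a hydrogen and a methyl group of its own. In the product `C[NH:6][N:8](C)[CH:2]=[C:3]=[O:4]`, N6 has left C3 and sits on N8, so the methylamino group has moved across the chain. In bond terms: N6-N8 forms and N6-C3 breaks. C3-C2 rises to a double bond, and C2-N8 drops to a single bond. What remains on C3 is a ketene end, with C2 on one side and O4 on the other. At the saddle point the reacting atoms N6, C3, C2 and N8 close a four-membered ring, and O4 hangs outside it on C3.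

The saddle point and the minima on both sides were optimised at B3LYP-D3(BJ)/def2-SVP in the gas phase; every other level here is a single point on those geometries. Convention for the energies: what follows is electronic energy at B3LYP-D3(BJ)/def2-SVP in the gas phase wherever nothing else is named, with each barrier counted from the minimum at the reactant end of the path.

How high is the climb for this migration, and where does the product end lie? The optimising level returns a barrier of 80.4 kcal/mol in electronic energy above the minimum at the reactant end of the path at B3LYP-D3(BJ)/def2-SVP in the gas phase. For the ketene product it finds a reaction energy in electronic energy between the minima at the two ends of the path at B3LYP-D3(BJ)/def2-SVP in the gas phase that comes to 46.5 kcal/mol.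

What does the dispersion term do to this number? Dropping it leaves a barrier of 80.6 kcal/mol in electronic energy above the minimum at the reactant end of the path at B3LYP/def2-SVP//B3LYP-D3(BJ)/def2-SVP in the gas phase. Put as a shift: at B3LYP-D3(BJ)/def2-SVP, in electronic energy, the D3(BJ) dispersion term moves the barrier, counted from the minimum at the reactant end of the path, by 0.2 kcal/mol, which counts as about the same. The companion value for the two ends is a reaction energy in electronic energy between the minima at the two ends of the path at B3LYP/def2-SVP//B3LYP-D3(BJ)/def2-SVP in the gas phase that comes to 45.7 kcal/mol.

Two levels with the other basis set are still open. The single points yield a barrier of 84.6 kcal/mol in electronic energy above the minimum at the reactant end of the path at M06-2X/def2-TZVP//B3LYP-D3(BJ)/def2-SVP in the gas phase. Against the geometry's own level, in electronic energy in the gas phase, the change from B3LYP-D3(BJ)/def2-SVP to M06-2X/def2-TZVP//B3LYP-D3(BJ)/def2-SVP raises the barrier, counted from the minimum at the reactant end of the path, by 4.2 kcal/mol. Alongside stands a reaction energy in electronic energy between the minima at the two ends of the path at M06-2X/def2-TZVP//B3LYP-D3(BJ)/def2-SVP in the gas phase that comes to 46.2 kcal/mol.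

What does the remaining level say? Here the calculation has a barrier of 82.7 kcal/mol in electronic energy above the minimum at the reactant end of the path at ωB97M-V/def2-TZVP//B3LYP-D3(BJ)/def2-SVP in the gas phase. The two ends are linked by a reaction energy in electronic energy between the minima at the two ends of the path at ωB97M-V/def2-TZVP//B3LYP-D3(BJ)/def2-SVP in the gas phase that comes to 46.3 kcal/mol. For the shift, in electronic energy in the gas phase, the change from B3LYP-D3(BJ)/def2-SVP to ωB97M-V/def2-TZVP//B3LYP-D3(BJ)/def2-SVP raises the barrier, counted from the minimum at the reactant end of the path, by 2.3 kcal/mol.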